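Here is the step on the board, and I want you to read it with me: `CC(=O)Oc1ccc[n:5][c:2]1[N:8]=[N+:7]=[N-:4]>>CC(=O)Oc1ccc[n:5]2[c:2]1[n:8][n:7][n:4]2`. What sits on the reacting atoms? Start with C2, a carbon of the pyridine ring, which carries the azide group through N8. Now look at the neighbours of C2 in that ring. On one side stands the ring nitrogen N5, which bears no group at all. On the other side stands a ring carbon that bears the acetoxy group, joined to the ring through its oxygen. That acetoxy group is the one substituent on the ring besides the azide, and the three remaining ring carbons carry hydrogen. And the azide itself? It is a chain of three nitrogens, N8, N7 and N4, drawn with two double bonds, a formal positive charge on the middle atom N7 and a formal negative charge on the terminal atom N4.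

The step drawn here, read from left to right, is an azide-tetrazole ring closure.

What has to happen to get from left to right? The terminal nitrogen N4 has to reach the ring nitrogen N5, and N5-N4 forms. That is the one new bond of the step, and no bond breaks as drawn. N5 and C2 are bonded from the start, and C2 holds N8, so the new bond closes a ring through N5, C2, N8, N7 and N4. What does the product look like? It is a fused bicycle: a six-membered ring that still carries the acetoxy group, and a five-membered tetrazole ring of four nitrogens and one carbon, the two rings sharing an edge. Which other bonds should you watch? On the left, C2-N8 is drawn single and N7-N4 is drawn double. On the right, both are drawn as bonds of the new ring, and the formal charges of the azide are gone. The acetoxy group stays on its carbon, untouched as drawn. So how far along its path does the saddle point of this ring closure lie?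

How far a bond has come means the share that it has made of its change in Wiberg bond order between the path's two ends; energies are electronic, at B3LYP-D3(BJ)/def2-SVP, in the gas phase, counted from the minimum at the reactant end of the path. The step has a barrier of 20.4 kcal/mol and a reaction energy of +2.0 kcal/mol. At the saddle point N5-N4 measures 1.97 Å (bond order 0.46). At the saddle point the forming bond has come 38% of its way; its class, 382 steps computed alike, has a median of 36%, with eight of ten from 23% to 39%: this step lies at the upper edge of that span, within a point of its end. Halved at the median of their reaction energies, +0.9 kcal/mol, these steps show a median of 25% at the saddle points of the half with the lower reaction energies and of 38% in the other half: in this class the bonds have come less far at the saddle points of the steps with the lower reaction energies; this step is of the half with the higher reaction energies. The 87 classes computed alike, cut in three by their median reaction energies: in the most downhill third (-107.9 kcal/mol to -31.5 kcal/mol) the classes' saddle points lie at a median of 27%, in the middle third at 39%, in the third at the uphill end (-9.5 kcal/mol to +39.7 kcal/mol) at 51%; this step's class, at +0.9 kcal/mol, is of the last third; for related steps textbooks know this direction, the more downhill the earlier the saddle point, as the Hammond postulate. In this step's class the bonds have come within 13 points of the class's median in eight of ten or more of the steps: so much to allow for on a next step of the class; less far the lower that next step's reaction energy. On the same geometries the more reliable ωB97M-V/def2-TZVP gives this step a reaction energy of -3.8 kcal/mol. In electronic energy the step is therefore downhill, not uphill. At ωB97M-V/def2-TZVP the median reaction energy for this step's class would be about -5 kcal/mol in place of +0.9 kcal/mol, so over half of the steps counted for it are downhill, not uphill.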